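`[Pd+:3]<-1(<-[P:6](c2ccccc2)(c2ccccc2)CCC[P:1]1(c1ccccc1)c1ccccc1)[CH2:4][CH2:5]c1ccc(c(Cl)c1[C@H](n1c2cc(ncc2nc1)Br)C)C1CC1`

Next to Pd3 I find P1, P6 and C4. Phenyl rings fill out P1 and P6, and a carbon chain ties them together. C4 is a methylene, and C5 beside it carries H5 and an aryl ring. That ring also bears a chlorine, a cyclopropyl group and a side chain. Here is my step: `[Pd+:3]<-1(<-[P:6](c2ccccc2)(c2ccccc2)CCC[P:1]1(c1ccccc1)c1ccccc1)[CH2:4][CH2:5]c1ccc(c(Cl)c1[C@H](n1c2cc(ncc2nc1)Br)C)C1CC1>>[PdH+:3]<-1<-2(<-[CH2:4]=[CH:5]2c2c(c(Cl)c(C3CC3)cc2)[C@@H](C)n2c3cc(ncc3nc2)Br)<-[P:6](CCC[P:1]1(c1ccccc1)c1ccccc1)(c1ccccc1)c1ccccc1`. An arrow in the drawing marks a ligand atom that lends electrons to the metal, and arrows from neighbouring carbons stand for one side-on hold. The drawing shows a beta-hydride elimination at cationic palladium. At the start Pd3 holds bis(diphenylphosphino)propane. The origin of both energies and geometries is OrbMol v2 (a neural network potential). By the drawing, Pd3-H5 forms, and C5-H5 breaks; C5 joins Pd3 as part of the bound alkene. At the start H5 and C5 are held by Pd3 in an agostic contact, which the drawing does not show. On Pd3, C4 lies opposite P6 at the start and the former H5 opposite P1 at the end, and no rearranged form was computed. The complex carries one positive charge, with no counterion.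

The forecaster saw the drawing, the type of step and a note on the start, and no number. It reasoned that the side-on hold had already paid much of the approach cost, leaving only a short slide of H5 from carbon to metal on an electron-poor centre, and it pictured a shallow climb. It placed H5 opposite P1 and judged that the growing hydride and the phosphine would oppose each other strongly, which put the end mildly uphill of the start. The aryl ring on C5 looked helpful at first, yet the forecaster thought its substituents would turn it out of plane and take back part of that gain. It judged the cyclopropyl group too remote to count. It also thought the saddle point late, with Pd3-H5 almost that of a finished hydride and C5-H5 well stretched, as the agostic bond began already extended.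

Now I open the calculation and test the forecast line by line. OrbMol v2 approximates ωB97M-V/def2-TZVPD, and a small network trained at that level on similar steps corrected its electronic energies. Zero-point energy is not part of the electronic energies, while a hydrogen moves in this step. Gas-phase electronic energy is meant, measured from the first minimum. I find a climb of 6.7 kcal/mol to the saddle point. The path began from one initial conformer. The guess of 5.0 kcal/mol for the barrier came out 1.7 kcal/mol too low. The end lies 3.4 kcal/mol above the start. For end minus start the guess was 3.0 kcal/mol, 0.4 kcal/mol too low.

I look at H5 next. C5-H5 goes from 1.15 Å in the starting form to 1.70 Å at the top of the barrier. For C5-H5 at the saddle point the forecast stood at 1.50 Å, 0.20 Å too short. At the top of the barrier Pd3-H5 is 1.59 Å, in the final form 1.56 Å. On Pd3-H5 at the transition state the forecaster offered 1.62 Å, which is 0.03 Å too long.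

Then I follow the alkene as it forms. Pd3-C5 passes from 2.40 Å in the starting form to 2.30 Å at the top of the barrier. Pd3-C4 runs from 2.02 Å through 2.13 Å at the top of the barrier to 2.28 Å. C4-C5 measures 1.41 Å at the top of the barrier, against 1.51 Å in the starting form and 1.36 Å in the final form.

Last, I check the phosphorus atoms on the metal. Pd3-P1 passes from 2.25 Å in the starting form to 2.34 Å at the top of the barrier and to 2.38 Å in the final form. Pd3-P6 runs from 2.36 Å through 2.29 Å at the top of the barrier to 2.25 Å. The angle C4-Pd3-P1 passes from 91° in the starting form to 93° at the top of the barrier and to 86° in the final form.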